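Notes on this step, structures first. On the diene `c1coc(/[CH:4]=[CH:3]/[CH:6]=[CH2:1])c1`, C4 carries a furyl ring and C1 is a bare methylene end. On the aldehyde `CC(=O)OC[CH:7]=[O:2]`, C7 carries the acetoxymethyl group and O2 is the carbonyl oxygen. The whole step as drawn: `c1coc(/[CH:4]=[CH:3]/[CH:6]=[CH2:1])c1.CC(=O)OC[CH:7]=[O:2]>>CC(=O)OC[C@H:7]1[C@@H:4](c2ccco2)[CH:3]=[CH:6][CH2:1][O:2]1`.

As drawn, from left to right, this step is a hetero-Diels-Alder reaction of a diene with a heterodienophile.

Reading the drawing: C4-C7 and C1-O2 form, and C3-C6 rises to a double bond. C4-C3, C6-C1 and C7-O2 each drop to a single bond. The new ring has six atoms: O2, C1, C6, C3, C4 and C7.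

How hard should this be? The forecaster reasoned that the ester-bearing methylene should make C7 more electrophilic. It expected the furyl ring to donate into the diene and raise its reactivity toward the carbonyl. The forecaster concluded that an uncatalyzed addition of an aldehyde to a diene should remain demanding.

And how much should the step release? The forecaster reasoned that a carbon-oxygen dienophile should give less than a carbon-carbon one. It argued that the pi bond given up would be strong. It thought the new carbon-oxygen sigma bond would gain less than a carbon-carbon one. It expected the furyl conjugation to be lost at a tetrahedral C4, and that loss should trim the energy released further.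

Now the calculation. The level is ωB97M-V/def2-TZVP//B3LYP-D3(BJ)/def2-SVP in the gas phase, the energies are given in electronic energy and a barrier is counted from the separated molecules, unless something else is named. The saddle point lies at a 23.2 kcal/mol barrier above the separated molecules, in electronic energy at ωB97M-V/def2-TZVP//B3LYP-D3(BJ)/def2-SVP in the gas phase. The blind forecast of 25.0 kcal/mol for the barrier in electronic energy above the separated molecules at ωB97M-V/def2-TZVP//B3LYP-D3(BJ)/def2-SVP in the gas phase was 1.8 kcal/mol too high, which counts as a hit.

Next, the kind of energy. Zero-point energy is the vibrational energy that a molecule keeps even at absolute zero. Including it gives a 25.6 kcal/mol barrier above the separated molecules, in electronic energy with zero-point energy at ωB97M-V/def2-TZVP//B3LYP-D3(BJ)/def2-SVP in the gas phase. Enthalpy comes next, with a 24.5 kcal/mol barrier above the separated molecules, in enthalpy at ωB97M-V/def2-TZVP//B3LYP-D3(BJ)/def2-SVP in the gas phase. Moving on to free energy, the calculation arrives at a 40.2 kcal/mol barrier above the separated molecules, in free energy (harmonic, 1 atm) at ωB97M-V/def2-TZVP//B3LYP-D3(BJ)/def2-SVP in the gas phase. The Grimme treatment of low modes brings a 40.7 kcal/mol barrier above the separated molecules, in free energy (low modes after Grimme, 1 atm) at ωB97M-V/def2-TZVP//B3LYP-D3(BJ)/def2-SVP in the gas phase. Changing the standard state brings a 38.3 kcal/mol barrier above the separated molecules, in free energy (harmonic, 1 M) at ωB97M-V/def2-TZVP//B3LYP-D3(BJ)/def2-SVP in the gas phase. Both changes applied give a 38.8 kcal/mol barrier above the separated molecules, in free energy (low modes after Grimme, 1 M) at ωB97M-V/def2-TZVP//B3LYP-D3(BJ)/def2-SVP in the gas phase.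

Then the level of theory, on unchanged geometries. Keeping the structures of the saddle point and of the minima on both sides as B3LYP-D3(BJ)/def2-SVP gave them, the barrier in electronic energy above the separated molecules in the gas phase is 17.8 kcal/mol at B3LYP-D3(BJ)/def2-SVP, 17.0 kcal/mol at B3LYP-D3(BJ)/6-31G(d), 18.8 kcal/mol at M06-2X/6-31G(d), 20.0 kcal/mol at PBE0-D3(BJ)/def2-TZVP and 23.2 kcal/mol at ωB97M-V/def2-TZVP. Taking the comparisons one at a time, from B3LYP-D3(BJ)/def2-SVP to B3LYP-D3(BJ)/6-31G(d)//B3LYP-D3(BJ)/def2-SVP the barrier, counted from the separated molecules, moves by 0.8 kcal/mol: the two values count as about the same; both barriers are in electronic energy in the gas phase. The next comparison: from B3LYP-D3(BJ)/def2-SVP to M06-2X/6-31G(d)//B3LYP-D3(BJ)/def2-SVP the barrier, counted from the separated molecules, moves by 1.0 kcal/mol: the two values count as about the same; both barriers are in electronic energy in the gas phase. Lastly, from B3LYP-D3(BJ)/def2-SVP to PBE0-D3(BJ)/def2-TZVP//B3LYP-D3(BJ)/def2-SVP the barrier, counted from the separated molecules, rises by 2.2 kcal/mol; both barriers are in electronic energy in the gas phase.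

Where the step leads. The geometry level itself yields a -15.2 kcal/mol reaction energy between the minima at the two ends of the path, in electronic energy at B3LYP-D3(BJ)/def2-SVP in the gas phase. The path ends with a -20.2 kcal/mol reaction energy between the minima at the two ends of the path, in electronic energy at ωB97M-V/def2-TZVP//B3LYP-D3(BJ)/def2-SVP in the gas phase. The separated molecules show a -23.7 kcal/mol reaction energy between the separate, relaxed molecules of the two sides, in electronic energy at ωB97M-V/def2-TZVP//B3LYP-D3(BJ)/def2-SVP in the gas phase. As for the overall energy change, the blind forecast of -16.0 kcal/mol for the reaction energy in electronic energy between the separate, relaxed molecules of the two sides at ωB97M-V/def2-TZVP//B3LYP-D3(BJ)/def2-SVP in the gas phase was 7.7 kcal/mol too high.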